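`C[C@H:6]([C:7](C1CC1)=[O:5])[Si:2](C)(C)C`

In the drawn ketone, C6 bears a methyl group, a hydrogen and a trimethylsilyl group, attached through Si2. Next to C6 stands the carbonyl carbon C7, which carries O5 and a cyclopropyl ring. The reaction is drawn as `C[C@H:6]([C:7](C1CC1)=[O:5])[Si:2](C)(C)C>>C/[CH:6]=[C:7](/C1CC1)[O:5][Si:2](C)(C)C`.

Reading across the arrow, Si2-C6 breaks and Si2-O5 forms. C7-O5 drops to a single bond, and C6-C7 rises to a double bond. As drawn, from left to right, this step is a 1,3-shift of a silyl group from carbon to oxygen.

How high is the saddle point between these two structures, and what becomes of that figure when the kind of energy or the method changes?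

A height needs a convention, and here the level is ωB97M-V/def2-TZVP//B3LYP-D3(BJ)/def2-SVP in the gas phase and the energies are given in electronic energy, unless something else is named; a barrier is counted from the reactant at its lowest located minimum. The calculation finds a 33.9 kcal/mol barrier in electronic energy above the reactant at its lowest located minimum at ωB97M-V/def2-TZVP//B3LYP-D3(BJ)/def2-SVP in the gas phase.

What do the vibrations add to this bare electronic figure? Zero-point energy is the vibrational energy a molecule retains even in its lowest vibrational state. Including it leaves a 33.1 kcal/mol barrier in electronic energy with zero-point energy above the reactant at its lowest located minimum at ωB97M-V/def2-TZVP//B3LYP-D3(BJ)/def2-SVP in the gas phase.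

The next kind of energy is enthalpy, and the step has a 32.7 kcal/mol barrier in enthalpy above the reactant at its lowest located minimum at ωB97M-V/def2-TZVP//B3LYP-D3(BJ)/def2-SVP in the gas phase. On the geometry's own method, going from electronic energy to enthalpy at B3LYP-D3(BJ)/def2-SVP in the gas phase lowers the barrier, counted from the reactant at its lowest located minimum, by 1.2 kcal/mol.

Where does free energy place the saddle point? The harmonic treatment yields a 33.9 kcal/mol barrier in free energy (harmonic, 1 atm) above the reactant at its lowest located minimum at ωB97M-V/def2-TZVP//B3LYP-D3(BJ)/def2-SVP in the gas phase. Changing the standard state gives a 33.9 kcal/mol barrier in free energy (harmonic, 1 M) above the reactant at its lowest located minimum at ωB97M-V/def2-TZVP//B3LYP-D3(BJ)/def2-SVP in the gas phase.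

What do the low modes do? Treating them after Grimme yields a 33.7 kcal/mol barrier in free energy (low modes after Grimme, 1 atm) above the reactant at its lowest located minimum at ωB97M-V/def2-TZVP//B3LYP-D3(BJ)/def2-SVP in the gas phase. With the other standard state, the step has a 33.7 kcal/mol barrier in free energy (low modes after Grimme, 1 M) above the reactant at its lowest located minimum at ωB97M-V/def2-TZVP//B3LYP-D3(BJ)/def2-SVP in the gas phase. Going from electronic energy to free energy (low modes after Grimme, 1 atm) at B3LYP-D3(BJ)/def2-SVP in the gas phase moves the barrier, counted from the reactant at its lowest located minimum, by 0.2 kcal/mol, which counts as about the same.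

One question remains for the saddle point: what do other methods make of the same structures? Keeping the structures of the saddle point and of the minima on both sides as B3LYP-D3(BJ)/def2-SVP gave them, the barrier in electronic energy above the reactant at its lowest located minimum in the gas phase is 37.4 kcal/mol at B3LYP-D3(BJ)/def2-SVP, 36.3 kcal/mol at B3LYP-D3(BJ)/6-31G(d), 34.4 kcal/mol at PBE0-D3(BJ)/def2-TZVP and 33.9 kcal/mol at ωB97M-V/def2-TZVP.

Taken one at a time, going from B3LYP-D3(BJ)/def2-SVP to B3LYP-D3(BJ)/6-31G(d)//B3LYP-D3(BJ)/def2-SVP, in electronic energy in the gas phase, lowers the barrier, counted from the reactant at its lowest located minimum, by 1.1 kcal/mol. For the other hybrid functional, going from B3LYP-D3(BJ)/def2-SVP to PBE0-D3(BJ)/def2-TZVP//B3LYP-D3(BJ)/def2-SVP, in electronic energy in the gas phase, lowers the barrier, counted from the reactant at its lowest located minimum, by 3.0 kcal/mol.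

Where does the step lead once the saddle point is passed?

The path shows a reaction energy in electronic energy between the minima at the two ends of the path at B3LYP-D3(BJ)/def2-SVP in the gas phase that comes to -7.1 kcal/mol.

The step shows a reaction energy in electronic energy between the minima at the two ends of the path at ωB97M-V/def2-TZVP//B3LYP-D3(BJ)/def2-SVP in the gas phase that comes to -8.6 kcal/mol.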